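A: Start with the drawing, `N[C:9]([N:1]=[CH2:8])=[C:6](N)N`. C8 is a terminal methylene carbon, double-bonded to N1. N1 is singly bonded to C9, which bears one amino group. C9 is double-bonded to C6, and C6 bears two amino groups.

B: And the product?

A: `N[C:9]1=[N:1][CH2:8][C:6]1(N)N`. C6-C8 forms, so the chain closes on itself. C9-C6 drops to a single bond, C8-N1 drops to a single bond, and C9-N1 rises to a double bond. The two amino groups stay on C6, the third stays on C9.

B: Four atoms carry all of it, then.

A: Yes. At the saddle point the reacting atoms N1, C8, C6 and C9 form a ring of four atoms.

B: How high is the climb, and how much does the number move when another level is put on the same set of structures? Before any number, state your convention.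

A: Here barriers are counted from the minimum at the reactant end of the path; unless something else is named they are given in electronic energy, in the gas phase, at B3LYP-D3(BJ)/def2-SVP. The saddle point and the minima on both sides were optimised there; each other level is a single point on those structures.

B: Then begin at the geometry's own level.

A: The ring closure has a 34.6 kcal/mol barrier in electronic energy above the minimum at the reactant end of the path at B3LYP-D3(BJ)/def2-SVP in the gas phase. Its energy balance is a 3.0 kcal/mol reaction energy in electronic energy between the minima at the two ends of the path at B3LYP-D3(BJ)/def2-SVP in the gas phase.

B: What does the dispersion term do to the climb?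

A: With that term left out, the calculation gives a 34.9 kcal/mol barrier in electronic energy above the minimum at the reactant end of the path at B3LYP/def2-SVP//B3LYP-D3(BJ)/def2-SVP in the gas phase. As a shift, at B3LYP-D3(BJ)/def2-SVP, in electronic energy, the D3(BJ) dispersion term moves the barrier, counted from the minimum at the reactant end of the path, by 0.3 kcal/mol, which counts as about the same.

B: Next level in the row, please.

A: There the same closure shows a 33.6 kcal/mol barrier in electronic energy above the minimum at the reactant end of the path at M06-2X/def2-TZVP//B3LYP-D3(BJ)/def2-SVP in the gas phase. Against the starting level, going from B3LYP-D3(BJ)/def2-SVP to M06-2X/def2-TZVP//B3LYP-D3(BJ)/def2-SVP, in electronic energy in the gas phase, moves the barrier, counted from the minimum at the reactant end of the path, by 1.0 kcal/mol, which counts as about the same. The balance between the end points is a -3.9 kcal/mol reaction energy in electronic energy between the minima at the two ends of the path at M06-2X/def2-TZVP//B3LYP-D3(BJ)/def2-SVP in the gas phase.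

B: And the remaining one?

A: It yields a 31.8 kcal/mol barrier in electronic energy above the minimum at the reactant end of the path at ωB97M-V/def2-TZVP//B3LYP-D3(BJ)/def2-SVP in the gas phase, with a -6.9 kcal/mol reaction energy in electronic energy between the minima at the two ends of the path at ωB97M-V/def2-TZVP//B3LYP-D3(BJ)/def2-SVP in the gas phase.

B: What is the shift of the barrier there?

A: Going from B3LYP-D3(BJ)/def2-SVP to ωB97M-V/def2-TZVP//B3LYP-D3(BJ)/def2-SVP, in electronic energy in the gas phase, lowers the barrier, counted from the minimum at the reactant end of the path, by 2.8 kcal/mol.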